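The forecaster could see two drawn structures, the list of bonds that change, and the name of the method. It could see no energy, no distance and no frequency. The starting material is `[H]/N=C/OC[C-:2]1[CH2:6][N@H+:7]1C`: a three-membered ring made of C2, C6 and N7, with a formal negative charge on C2 and a formal positive charge on N7, which also carries a hydrogen and a methyl group. C2 bears a side chain made of a methylene, an oxygen and a carbon-nitrogen double bond. The product is `[H]/N=C/OC[C:2](=[CH2:6])[NH:7]C`, an open chain with no formal charges. Going from one drawing to the other, N7-C6 breaks and C2-C6 rises to a double bond. N7 stays attached to C2 and keeps its hydrogen and its methyl group. The side chain is drawn the same on both sides.

From these drawings the forecaster reasoned that the lone pair on C2 would push into the neighbouring ring bond and end up as the new double bond. It reasoned that the pair leaving with N7 would cancel the positive charge there. The forecaster argued that opening the small ring, cancelling the two charges and making a new pi bond should all pull the same way. The step was therefore expected to release a great deal of energy. The forecaster inferred that the barrier should be low and that the transition state should come early. It thought that nothing on C2 would give the carbanion a reason to linger, and that the side chain would be a spectator. For the geometry, the forecaster assumed a ring bond already somewhat long at the start, and it reasoned that an early transition state should stretch this bond only slightly.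

Now to what the calculation gives, geometry before energy. According to the calculation, the path runs in one stage. The saddle point carries a single imaginary frequency of 812i cm-1. The ring bond that opens starts with N7-C6 at 1.47 Å at the reactant end of the path, and at the saddle point the calculation finds N7-C6 at 1.82 Å at the transition state. A word on the bookkeeping of bonds: the bond orders are of Wiberg's kind, in the IAO basis and the charges are IAO charges, at B3LYP-D3(BJ)/def2-SVP. At the saddle point the calculation gives N7-C6 with a bond order of 0.61 at the transition state and C2-C6 with a bond order of 1.30. The third ring bond appears as N7-C2 with a bond order of 1.07. On the scale from reactant to product, N7-C6 stands at 40% of its change in bond order. The charge on the nitrogen is -0.11 e on N7 at the reactant end of the path, then -0.12 e on N7 at the transition state.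

Next comes the question of how high the saddle point lies. The convention comes ahead of the values: energies are given in electronic energy at ωB97M-V/def2-TZVP//B3LYP-D3(BJ)/def2-SVP in the gas phase, unless something else is named, and a barrier is counted from the minimum at the reactant end of the path. For the climb the calculation gives this result: the same saddle point gives a barrier in electronic energy above the minimum at the reactant end of the path in the gas phase of 22.9 kcal/mol at B3LYP-D3(BJ)/def2-SVP, 28.5 kcal/mol at M06-2X/def2-TZVP and 27.2 kcal/mol at ωB97M-V/def2-TZVP. For the whole step it gives a reaction energy of -58.9 kcal/mol in electronic energy between the minima at the two ends of the path at ωB97M-V/def2-TZVP//B3LYP-D3(BJ)/def2-SVP in the gas phase.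

That leaves the three items to be settled one at a time. On the length of the opening bond: the blind forecast of 1.78 Å for N7-C6 at the transition state came out 0.04 Å too short, which counts as a hit. On where the saddle point sits along the path: the blind forecast that the transition state would be early does not hold: this is a central transition state. On the height of the barrier: the blind forecast of 7.0 kcal/mol for the barrier in electronic energy above the minimum at the reactant end of the path at ωB97M-V/def2-TZVP//B3LYP-D3(BJ)/def2-SVP in the gas phase came out 20.2 kcal/mol too low.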